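The dipole `O=[N+]([O-])c1ccc([C:5]#[N+:6][O-:8])cc1` carries a para-nitrophenyl group on its carbon end, C5; the chain runs on through N6 to O8, which bears no substituent. The alkene `[CH2:1]=[CH:4]COC` has a bare methylene end at C1, and its other carbon, C4, bears the methoxymethyl group. Each end of the dipole can meet each end of the alkene, and the two orientations lead to two different products. The path named substituted carbon at oxygen is `O=[N+]([O-])c1ccc([C:5]#[N+:6][O-:8])cc1.COC[CH:4]=[CH2:1]>>COC[C@H:4]1[O:8][N:6]=[C:5](c2ccc([N+](=O)[O-])cc2)[CH2:1]1`: C5-C1 and O8-C4 form. The path named substituted carbon at carbon is `O=[N+]([O-])c1ccc([C:5]#[N+:6][O-:8])cc1.COC[CH:4]=[CH2:1]>>COC[C@H:4]1[C:5](c2ccc([N+](=O)[O-])cc2)=[N:6][O:8][CH2:1]1`: C5-C4 and O8-C1 form. Either way two bonds form, C1-C4 drops to a single bond, C5-N6 drops from a triple to a double bond, and a ring of five atoms closes.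

The forecaster reasoned that the largest occupied coefficient of the alkene would sit at C1. It reasoned that the largest unoccupied coefficient of the dipole would sit at C5. The forecaster expected that this pairing would be the dominant one, and that the path joining C5 to C1 would realise it. The forecaster thought that the aryl-bearing C5 would approach the bare C1 readily, with the small oxygen end taking C4. The rival orientation was thought to force C5 onto the carbon bearing the methoxymethyl group, which should raise the barrier. The forecaster expected that the path placing oxygen on the substituted carbon would have the lower barrier, and that the gap between the two would be clear.

The level is ωB97M-V/def2-TZVP//B3LYP-D3(BJ)/def2-SVP in the gas phase and the energies are given in electronic energy, unless something else is named; a barrier is counted from the separated molecules. On the order of the two barriers, the blind forecast that the substituted carbon at oxygen path would have the lower barrier holds: the barrier in electronic energy above the separated molecules at ωB97M-V/def2-TZVP//B3LYP-D3(BJ)/def2-SVP in the gas phase on the substituted carbon at carbon path, 14.0 kcal/mol, is higher than that on the substituted carbon at oxygen path, 10.9 kcal/mol. The blind forecast of 3.0 kcal/mol for the gap by which the substituted carbon at oxygen path would lie below the other, both barriers taken in electronic energy above the separated molecules at ωB97M-V/def2-TZVP//B3LYP-D3(BJ)/def2-SVP in the gas phase, came out 0.1 kcal/mol too small, which counts as a hit.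

Now to the saddle points themselves. Each transition state has its reacting atoms in a ring of five. The optimised structure of one saddle point has C5-C1 at 2.23 Å and O8-C4 at 2.41 Å at the transition state of the substituted carbon at oxygen path. The other has C5-C4 at 2.21 Å and O8-C1 at 2.28 Å at the transition state of the substituted carbon at carbon path.

The substituted carbon at oxygen path is favoured over the substituted carbon at carbon path, of the paths computed. Put as a single comparison, the barrier in electronic energy above the separated molecules at ωB97M-V/def2-TZVP//B3LYP-D3(BJ)/def2-SVP in the gas phase of the substituted carbon at carbon path lies 3.1 kcal/mol above that of the substituted carbon at oxygen path.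

Where, then, do the two transition states part company? The charges are IAO charges and the bond orders are of Wiberg's kind, in the IAO basis, at B3LYP-D3(BJ)/def2-SVP. At the ends of the dipole, the two paths are about the same in the charge on C5 and the charge on O8, all at the transition state. The next atoms to inspect are the alkene carbons. In one structure these carry -0.31 e on C1 at the transition state of the substituted carbon at oxygen path and -0.09 e on C4. The same pair of atoms on the rival path carries -0.24 e on C1 at the transition state of the substituted carbon at carbon path and -0.17 e on C4. As for the position along the path, the transition state is early in both paths.

One further comparison concerns the same two saddle points, where the barrier in electronic energy above the separated molecules at B3LYP-D3(BJ)/def2-SVP in the gas phase on the substituted carbon at oxygen path, 6.0 kcal/mol, is lower than that on the substituted carbon at carbon path, 9.4 kcal/mol. On the product side, the reaction energy in electronic energy between the separate, relaxed molecules of the two sides at ωB97M-V/def2-TZVP//B3LYP-D3(BJ)/def2-SVP in the gas phase on the substituted carbon at carbon path, -51.4 kcal/mol, is higher than that on the substituted carbon at oxygen path, -54.3 kcal/mol.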